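`[BH3-:3][NH3+:1].Fc1cccc([CH:8]=[O:4])c1>>[BH2:3][NH2:1].Fc1cccc([CH2:8][OH:4])c1`

`[BH3-:3][NH3+:1].CCC[CH:8]=[O:4]>>[BH2:3][NH2:1].CCC[CH2:8][OH:4]`

As drawn, from left to right, either reaction is a transfer of two hydrogens from an amine borane to a carbonyl group.

The single change between the two structures is the group on C8: a 3-fluorophenyl ring in the 3-fluorophenyl member and a propyl chain in the propyl member. This group is bonded directly to C8, one of the reacting atoms, and the fluorine of the ring stands meta to the ring carbon that bears C8. The carbonyl compound is a fluorinated benzaldehyde in the 3-fluorophenyl member and butanal in the propyl member; in each, C8 is the carbonyl carbon, double-bonded to O4 and carrying one hydrogen. The other reactant, common to both members, is ammonia borane, in which a single bond joins the formally positive N1 to the formally negative B3, with three hydrogens on each of these atoms, H1 on N1 and H3 on B3 among them. In both reactions the H1-N1 bond breaks and the H1-O4 bond forms, the B3-H3 bond breaks and the H3-C8 bond forms, and C8-O4 drops to a single bond. One product, common to both members, is aminoborane, with two hydrogens on each of N1 and B3. The other is an alcohol: a fluorinated benzyl alcohol in the 3-fluorophenyl member and butanol in the propyl member.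

The kind of energy and the medium stay the same throughout: electronic energy, in the gas phase; two barriers that lie 1.0 kcal/mol or less apart count as too close to call; both members' barriers are counted from the separated molecules; one set of geometries, from B3LYP-D3(BJ)/def2-SVP, serves both levels. At M06-2X/def2-TZVP the barrier is 3.9 kcal/mol for the 3-fluorophenyl member and 2.7 kcal/mol for the propyl member; the propyl member's is the lower by 1.2 kcal/mol. At ωB97M-V/def2-TZVP, the 3-fluorophenyl member has a barrier of 6.1 kcal/mol and the propyl member one of 5.0 kcal/mol; the propyl member's is the lower by 1.1 kcal/mol. Between M06-2X/def2-TZVP and ωB97M-V/def2-TZVP the two barriers move by +2.2 kcal/mol (the 3-fluorophenyl member) and +2.3 kcal/mol (the propyl member); the propyl member's barrier less the 3-fluorophenyl member's makes a gap of -1.2 kcal/mol before the change and of -1.1 kcal/mol after, a move of 0.1 kcal/mol. Among 85 counted pairs that 88 reactions of the class form, the sizes of the moves have these medians: 1.9 kcal/mol for a barrier, 0.2 kcal/mol for a gap; for eight of ten gaps the move is 0.3 kcal/mol or less; the order that is called at M06-2X/def2-TZVP, in 49 pairs, stands at ωB97M-V/def2-TZVP in 48, is turned round in none and is too close to call in 1; the count takes in this pair too. For a further pair of this class, the gap at M06-2X/def2-TZVP carries over to ωB97M-V/def2-TZVP as it is, within 0.3 kcal/mol in eight cases of ten; against a gap's 0.2 kcal/mol, a barrier's own median move is 1.9 kcal/mol: twice as much or more; these numbers are on the change of level alone, not on how true either level is. This pair's gap moves by 0.1 kcal/mol, within the allowance of 0.3 kcal/mol; the propyl member has the lower barrier at M06-2X/def2-TZVP and at ωB97M-V/def2-TZVP alike: the order holds.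

How often such an estimate holds was counted on some computed cases of the class; for further cases it may hold less often.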